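`[Cl:6][C:5][Cl:3].[CH:2]#[CH:4]`

One position varies in this series: the group on C4 of the alkyne. Five groups are tried there: hydrogen, bromo, trimethylsilyl, methyl and tert-butyl. Each member meets the same other reactant, `[Cl:6][C:5][Cl:3]`.

What do the five members share? In every one the carbon C5, which carries two chlorines and has no other neighbour, adds across a carbon-carbon triple bond. The hydrogen member draws this as `[Cl:6][C:5][Cl:3].[CH:2]#[CH:4]>>[Cl:6][C@@:5]1([Cl:3])[CH:2]=[CH:4]1`. Two bonds form, C5-C2 and C5-C4. C2-C4 drops to a double bond, from the triple bond drawn in the reactant. C5 stays joined to both chlorines. The product of every member is a three-membered ring of carbons with a double bond in it and both chlorines on one ring carbon.

Where does the difference sit? The varied group is bonded directly to C4, one of the two carbons that C5 must bind. C2 carries a hydrogen in all five members. Grouped by the atom bonded to C4, the members fall into four sets. Carbon stands there in `C#CC` and `C#CC(C)(C)C`; that carbon carries three hydrogens in the methyl group and three methyl groups in the tert-butyl group. Silicon stands there in `C#C[Si](C)(C)C`, with three methyl groups on it. Bromine stands there in `C#CBr`, and hydrogen in `C#C`, where the two ends of the triple bond bear the same group.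

How high is the climb to the transition state in each member? Energies here keep to one convention: unless something else is named, an energy here is an electronic energy at ωB97M-V/def2-TZVP on geometries from B3LYP-D3(BJ)/def2-SVP in the gas phase, and a barrier is counted from the separated molecules. In rising order of the barrier in electronic energy above the separated molecules at ωB97M-V/def2-TZVP//B3LYP-D3(BJ)/def2-SVP in the gas phase: the tert-butyl member, 2.2 kcal/mol; the trimethylsilyl member, 3.8 kcal/mol, and the methyl member, 4.2 kcal/mol, about the same; the bromo member, 6.7 kcal/mol, and the hydrogen member, 6.8 kcal/mol, about the same. Across the members the calculation has a range of 4.6 kcal/mol between the lowest and the highest value of the barrier in electronic energy above the separated molecules at ωB97M-V/def2-TZVP//B3LYP-D3(BJ)/def2-SVP in the gas phase in the series. The method used for the geometries has its own figure, a range of 4.2 kcal/mol between the lowest and the highest value of the barrier in electronic energy above the separated molecules at B3LYP-D3(BJ)/def2-SVP in the gas phase in the series.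

Which other quantity changes from member to member along with these barriers? The paragraphs below take one quantity at a time.

How far have C5-C2 and C5-C4 come at the transition state? For this and for the charges further on, bond orders are Wiberg bond orders in the IAO basis and charges are IAO charges, at B3LYP-D3(BJ)/def2-SVP. The transition state is early in all five members. With carbon on C4, on average the two forming bonds stand at 27% of their change in bond order at the transition state of the methyl member, and on average the two forming bonds stand at 23% of their change in bond order at the transition state of the tert-butyl member. With silicon on C4, on average the two forming bonds stand at 34% of their change in bond order at the transition state of the trimethylsilyl member. With bromine on C4, on average the two forming bonds stand at 25% of their change in bond order at the transition state of the bromo member, and with hydrogen there, on average the two forming bonds stand at 28% of their change in bond order at the transition state of the hydrogen member.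

Do C5-C2 and C5-C4 keep pace with each other in each member? C5-C4 and C5-C2 are about equally far along at the transition state of the tert-butyl member. At the transition state of the methyl member, C5-C4 and C5-C2 are about equally far along. C5-C4 and C5-C2 are about equally far along at the transition state of the bromo member. As a measure of evenness, the calculation has a synchronicity of 0.97 at the transition state of the tert-butyl member, a synchronicity of 0.97 at the transition state of the methyl member and a synchronicity of 0.96 at the transition state of the bromo member. For the two remaining members the optimised structures have a synchronicity of 0.92 at the transition state of the hydrogen member and a synchronicity of 0.90 at the transition state of the trimethylsilyl member.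

Now the reaction energies. In rising order of the reaction energy in electronic energy between the separate, relaxed molecules of the two sides at ωB97M-V/def2-TZVP//B3LYP-D3(BJ)/def2-SVP in the gas phase: the bromo member, -68.9 kcal/mol, and the tert-butyl member, -68.4 kcal/mol, about the same; the methyl member, -66.7 kcal/mol; the hydrogen member, -64.9 kcal/mol; the trimethylsilyl member, -63.7 kcal/mol. Does the reaction energy go along with the barrier here? Among the five members, in four of the seven pairs that differ in both, the lower barrier in electronic energy above the separated molecules at ωB97M-V/def2-TZVP//B3LYP-D3(BJ)/def2-SVP in the gas phase goes with the lower reaction energy between the separate, relaxed molecules of the two sides, in the other three with the higher: the two do not go one way together; in one further pair the barrier differs though the reaction energy does not.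

Next comes C5-C2 at the transition state. The optimised structures have a C5-C2 distance of 2.11 Å at the transition state of the hydrogen member, a C5-C2 distance of 2.64 Å at the transition state of the bromo member and a C5-C2 distance of 2.51 Å at the transition state of the trimethylsilyl member. Beside these stand a C5-C2 distance of 2.54 Å at the transition state of the methyl member and a C5-C2 distance of 2.57 Å at the transition state of the tert-butyl member. Does this distance at the transition state go along with the barrier here? Among the five members, in four of the seven pairs that differ in both, the lower barrier in electronic energy above the separated molecules at ωB97M-V/def2-TZVP//B3LYP-D3(BJ)/def2-SVP in the gas phase goes with the longer C5-C2 distance at the transition state, in the other three with the shorter: the two do not go one way together; in one further pair the barrier differs though that distance does not.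

The charges on the three carbons of the new ring come next. On C5 the calculation has -0.19 e on C5 at the transition state of the hydrogen member, -0.20 e on C5 at the transition state of the bromo member and -0.20 e on C5 at the transition state of the trimethylsilyl member. Beside these stand -0.20 e on C5 at the transition state of the methyl member and -0.21 e on C5 at the transition state of the tert-butyl member. In rising order of the charge on C2 at the transition state: the tert-butyl member, -0.20 e, and the bromo member, -0.19 e, and the methyl member, -0.19 e, about the same; the trimethylsilyl member, -0.15 e, and the hydrogen member, -0.13 e, about the same. In rising order of the charge on C4 at the transition state: the trimethylsilyl member, -0.25 e; the hydrogen member, -0.16 e; the bromo member, -0.10 e; the tert-butyl member, 0.04 e, and the methyl member, 0.06 e, about the same. Does the charge on C4 at the transition state go along with the barrier here? Among the five members, in five of the seven pairs that differ in both, the lower barrier in electronic energy above the separated molecules at ωB97M-V/def2-TZVP//B3LYP-D3(BJ)/def2-SVP in the gas phase goes with the more positive charge on C4 at the transition state, in the other two with the more negative: the two do not go one way together; in one further pair the barrier differs though that charge does not.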